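`CC(C)(C)/[CH:1]=[O+:9]/[BH-:5](C)C`

A tert-butyl group sits on C1 and two methyl groups sit on B5 in the step as drawn: `CC(C)(C)/[CH:1]=[O+:9]/[BH-:5](C)C>>CC(C)(C)[CH2:1][O:9][B:5](C)C`. The step drawn here, read from left to right, is a hydride shift from boron to carbon in the Lewis adduct of a borane and a carbonyl compound.

What is the reactant? It is one molecule in which C1, O9 and B5 are bonded in that order. C1 carries the tert-butyl group and one hydrogen of its own, and a double bond joins it to O9. O9 has a single bond to B5. B5 carries four substituents: the two methyl groups, O9 and H5.

Where are the formal charges? O9 bears a positive one and its neighbour B5 a negative one, and the molecule as a whole is neutral.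

Which bonds change as drawn? One bond breaks and one forms, and both involve H5. B5-H5 breaks. H5-C1 forms in the same step. C1-O9 drops to a single bond.

Which groups stay out of these changes? The tert-butyl group stays on C1 and the two methyl groups stay on B5, each bonded on both sides of the arrow just as it was.

What is new in the product? The new bond is H5-C1, so C1 now bears two hydrogens and the tert-butyl group. No atom of the product carries a formal charge, and B5 bears three substituents: the two methyl groups and O9. B5-O9 is a single bond as drawn on each side.

Barriers from the reactant at its lowest located minimum, in electronic energy, in the gas phase, on geometries optimised at B3LYP-D3(BJ)/def2-SVP. This step's barrier is 12.7 kcal/mol at B3LYP-D3(BJ)/def2-SVP and 12.5 kcal/mol at B3LYP-D3(BJ)/def2-TZVP: it moves by -0.2 kcal/mol. The class's own record, 120 steps computed alike: a median move of -0.8 kcal/mol, eight of ten from -1.4 kcal/mol to -0.3 kcal/mol: this step lies over the upper end of that span. Add the class's median to a barrier at B3LYP-D3(BJ)/def2-SVP: in eight of ten or more of these steps the sum lay within 0.6 kcal/mol of the barrier at B3LYP-D3(BJ)/def2-TZVP; on a next step of the class allow for as much. This step's own sum, 11.9 kcal/mol, misses its barrier at B3LYP-D3(BJ)/def2-TZVP by 0.6 kcal/mol: within the allowance; the allowance is the longer of the span's two sides, so a step beyond the span's nearer end can still lie within the allowance; taken as it is, the barrier at B3LYP-D3(BJ)/def2-SVP misses that at B3LYP-D3(BJ)/def2-TZVP by 0.2 kcal/mol; this step is itself among the 120 steps counted.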